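`C[C:6](=[O:4])[N:1](C)[SiH2:9]c1ccccc1>>C/[C:6]([O:4][SiH2:9]c1ccccc1)=[N:1]\C`

`C[C:6](=[O:4])[N:1](C)[SiH2:9]C(F)(F)F>>C/[C:6]([O:4][SiH2:9]C(F)(F)F)=[N:1]\C`

The two reactions drawn here belong to one class: read from left to right, each is a 1,3-shift of a silyl group from nitrogen to oxygen.

One group separates the two starting materials: the phenyl member carries a phenyl ring on Si9, and the trifluoromethyl member carries a trifluoromethyl group on that same silicon. The rest of the two drawings is identical. Each molecule is an amide with silicon on its nitrogen. C6 bears a methyl group and a double bond to O4, and it is also joined to N1. N1 bears a methyl group of its own, and its third bond goes to Si9. Beside the varied group, Si9 carries two hydrogens.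

In both members, Si9-O4 forms and Si9-N1 breaks. In the same step, N1-C6 rises to a double bond and C6-O4 drops to a single bond. The varied group is bonded directly to Si9, the atom that gains one bond and loses another, and its own link to Si9 is untouched by the reaction. In each product, O4 bridges C6 and Si9, while N1, still bearing its methyl group, is double-bonded to C6. The methyl group on C6 stays in place. The phenyl member gives the product with the phenyl ring on Si9, and the trifluoromethyl member gives the product with the trifluoromethyl group there.

The geometries come from B3LYP-D3(BJ)/def2-SVP for both levels; the zero of both barriers is the reactant at its lowest located minimum; no lower barrier is named where the two lie within 1.0 kcal/mol; all barriers here are electronic energies in the gas phase.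

At B3LYP/def2-SVP the calculation gives 14.0 kcal/mol for the phenyl member and 8.4 kcal/mol for the trifluoromethyl member, a gap of 5.6 kcal/mol with the trifluoromethyl member as the lower.

The barriers at B3LYP-D3(BJ)/def2-SVP are 14.3 kcal/mol for the phenyl member and 9.1 kcal/mol for the trifluoromethyl member, a gap of 5.2 kcal/mol with the trifluoromethyl member as the lower.

Set against B3LYP/def2-SVP, B3LYP-D3(BJ)/def2-SVP moves the phenyl member's barrier by +0.3 kcal/mol and the trifluoromethyl member's by +0.7 kcal/mol; with its sign, as the trifluoromethyl member's barrier less the phenyl member's, the gap reads -5.6 kcal/mol and then -5.2 kcal/mol: a move of 0.4 kcal/mol.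

For the 244 pairs counted in this class, which 171 reactions make up, a single barrier moves by a median of 1.0 kcal/mol, the gap of a pair by a median of 0.2 kcal/mol, signs left aside; eight of ten gaps stay within 0.5 kcal/mol; where the gap is called at B3LYP/def2-SVP, in 166 pairs, the order holds at B3LYP-D3(BJ)/def2-SVP in 157, turns in none and is too close to call in 9; this pair is among those counted.

As for a further pair of this class, take the gap at B3LYP/def2-SVP as the estimate of the gap at B3LYP-D3(BJ)/def2-SVP, usually to within 0.5 kcal/mol; against a gap's 0.2 kcal/mol, a barrier's own median move is 1.0 kcal/mol: twice as much or more; what is counted is what the change of level does to a pair's gap, not the error of either level.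

Here the gap moves by 0.4 kcal/mol, which is within the allowance of 0.5 kcal/mol; the order of the two holds, with the trifluoromethyl member the lower at B3LYP/def2-SVP as at B3LYP-D3(BJ)/def2-SVP.

How often such an estimate holds was counted on some computed cases of the class; for further cases it may hold less often.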